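On seeing `C[Se][C@@H]1C[C@@H:8]2[N:7]=[N:4][C@H:5]1[CH:2]=[N:3]2>>C[Se][C@@H]1C[CH:8]=[N:3][CH:2]=[CH:5]1.[N:4]#[N:7]` the forecaster thought of a compact bicyclic cage that would open by losing its azo bridge.

Reading the drawing comes next, slowly. C5 and C8 are the two bridgeheads. Three bridges of two atoms each join them. N4 and N7 form the azo bridge, with N4 on C5 and N7 on C8. C2 and N3 form the imine bridge, with C2 on C5 and N3 on C8. The third bridge is a methylene next to C8 and a carbon bearing the methylseleno group next to C5. On the right of the arrow, C5-N4 breaks and N7-C8 breaks, and N4 and N7 leave as `N#N`. C5-C2 rises to a double bond, C8-N3 rises to a double bond, and N3-C2 drops to a single bond. What stays behind is `C[Se][C@H]1C=CN=CC1`, a ring of six members.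

The step drawn here, read from left to right, is a retro-Diels-Alder loss of dinitrogen from the bicyclic adduct of an azine and an alkene.

The forecaster reasoned that a conjugated ring plus the triple bond of dinitrogen would make a very large driving force. It reasoned that the azo linkage in the cage would be weak. The forecaster concluded that so much driving force should give an early transition state that would resemble the reactant. Both carbon-nitrogen bonds should then be stretched only moderately and stay short of cleavage. The new pi bonds should only be starting to form at that point. The forecaster argued that lone-pair repulsion in the azo bridge should lower the barrier relative to a purely hydrocarbon case. The forecaster reasoned that dinitrogen as the fragment should lower it too. It also thought that the imine bridge should help by giving a conjugated product. From all this the forecaster guessed a figure for the barrier and a figure for the lengths of the breaking bonds.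

Now the calculation, starting with the geometry of the cage. The optimised structure has C5-N4 at 1.51 Å at the reactant end of the path and N7-C8 at 1.51 Å. The next thing to read is the stretch of those two bonds. Moving along the path, the calculation has C5-N4 at 1.86 Å at the transition state. The forecast of 1.98 Å for C5-N4 is 0.12 Å longer than the calculated value and counts as a hit. For the other bond the structure has N7-C8 at 1.78 Å. On this one, the forecast of 2.06 Å for N7-C8 is 0.28 Å longer than the calculated value.

Bond orders are the next thing to look at. A note on terms: by bond order is meant the Wiberg bond order in the IAO basis, by charge the IAO charge, at B3LYP-D3(BJ)/def2-SVP. The two breaking bonds show a C5-N4 bond order of 0.56 at the transition state and an N7-C8 bond order of 0.60. Inside the ring the structure has a C5-C2 bond order of 1.24 and a C8-N3 bond order of 1.26, along with an N3-C2 bond order of 1.58. The pair of nitrogens on its way out has an N4-N7 bond order of 2.33. Counted as progress, C5-N4 has made 40% of its change in bond order, and N7-C8 has made 36% of its change in bond order. On average the two breaking bonds stand at 38% of their change in bond order. C5-N4 and N7-C8 are about equally far along at the transition state. The blind forecast that the transition state would be early holds: the transition state is early.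

That leaves the energies. What follows is enthalpy at ωB97M-V/def2-TZVP on geometries from B3LYP-D3(BJ)/def2-SVP in the gas phase wherever nothing else is named, with each barrier counted from the minimum at the reactant end of the path. The path has a single stage. For the step as a whole the calculation has a reaction energy of -39.4 kcal/mol in enthalpy between the minima at the two ends of the path at ωB97M-V/def2-TZVP//B3LYP-D3(BJ)/def2-SVP in the gas phase.

Last comes the climb from the cage to the transition state. Keeping the structures of the saddle point and of the minima on both sides as B3LYP-D3(BJ)/def2-SVP gave them, the barrier in enthalpy above the minimum at the reactant end of the path in the gas phase is 5.4 kcal/mol at B3LYP-D3(BJ)/def2-SVP, 8.4 kcal/mol at M06-2X/6-31G(d), 8.3 kcal/mol at PBE0-D3(BJ)/def2-TZVP, 10.4 kcal/mol at ωB97X-D/def2-SVP and 9.0 kcal/mol at ωB97M-V/def2-TZVP. The blind forecast of 23.0 kcal/mol for the barrier in enthalpy above the minimum at the reactant end of the path at ωB97M-V/def2-TZVP//B3LYP-D3(BJ)/def2-SVP in the gas phase lies 14.0 kcal/mol over the calculated value.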